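In `C=[C:9]1[O:3][C:1](=O)[C@@:8]1(C)COC(C)=O>>C=[C:9]=[O:3].CC(=O)OC[C:8](C)=[C:1]=O`, the bonds that have to break are C8-C9 and C1-O3. The step drawn here, read from left to right, is a [2+2] cycloreversion of a 4-alkylidene beta-lactone to two ketenes.

The reactant, `C=[C:9]1[O:3][C:1](=O)[C@@:8]1(C)COC(C)=O`, is a four-membered lactone with an exocyclic methylene on the ring. In the ring, O3 links C9 and C1. C9 carries the methylene through a double bond, and C1 is the carbonyl carbon of the lactone. C8 joins C1 to C9 and holds a methyl group and an acetoxymethyl group, and it is drawn as a stereocentre. The two bonds that break lie opposite each other in the ring, which leaves O3 with C9 in one fragment and C1 with C8 in the other.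

On the product side, `C=[C:9]=[O:3]` is unsubstituted ketene. C9 is its central carbon, with the methylene at one end and O3 at the other, and O3-C9 rises to a double bond. The second product, `CC(=O)OC[C:8](C)=[C:1]=O`, is a disubstituted ketene. C1 is its central carbon, and C8-C1 rises to a double bond. C8 is now the end carbon of that ketene, bearing the methyl and acetoxymethyl groups, and it has no stereo mark in the drawing.

Reaction energies are differences between the separate, relaxed molecules of the two sides; the two levels differ in how the energy is computed, not in the structures: the geometries are those of B3LYP-D3(BJ)/def2-SVP; electronic energies in the gas phase are used throughout. From B3LYP/def2-SVP to B3LYP-D3(BJ)/def2-SVP this step's reaction energy goes from 24.4 kcal/mol to 29.8 kcal/mol, a shift of +5.4 kcal/mol. Among the 54 steps counted for this class, the median shift is +3.9 kcal/mol and eight of ten fall between +3.2 kcal/mol and +5.5 kcal/mol; this step, one of those counted, lies inside that span. For a further step in this class, the reaction energy at B3LYP-D3(BJ)/def2-SVP is estimated as the one at B3LYP/def2-SVP plus 3.9 kcal/mol, usually to within 1.6 kcal/mol, as far as that span reaches from the median; the margin is on the shift between the two levels alone, not on how accurate either level is. Worked on this step, 24.4 kcal/mol plus 3.9 kcal/mol makes 28.3 kcal/mol; the calculation at B3LYP-D3(BJ)/def2-SVP has 29.8 kcal/mol; the two values lie 1.5 kcal/mol apart, inside the margin.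

How often such an estimate holds was counted on some computed cases of the class; for further cases it may hold less often.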